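A: On seeing `CC(C)(C)O[C@:11](Oc1ccccc1)([N@@H+:9]1[C@H](CO)Cc2ccc(Cl)cc2[C@@H]1c1ccccn1)[O-:7].c1ccc[nH:1][c:5]1=[O:10]>>CC(C)(O[C@:11](Oc1ccccc1)([N:9]1[C@H](CO)Cc2c(cc(Cl)cc2)[C@@H]1c1ncccc1)[OH:7])C.c1cc[c:5]([OH:10])[n:1]c1`, the forecaster thought that the pyridone should lie across the substrate and pass two protons in a single step.

B: Read the drawing for me.

A: The change drawn is a proton relay through 2-pyridone which converts a zwitterionic tetrahedral adduct into the neutral form. In the substrate, N9 bears H9 and a formal positive charge, and O7 on C11 bears a formal negative charge. In the pyridone, N1 bears H1 and O10 is doubly bonded to C5.

B: Which bonds are at stake?

A: O7-H1 and H9-O10 form; N9-H9 and N1-H1 break. In the products, O7 carries the former H1 and O10 carries the former H9.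

B: What did the forecaster make of the energy?

A: The forecaster argued that a charge pair on atoms bonded to the same carbon would be very costly. It reasoned that the alkoxide would be an extremely strong base and the ammonium a fairly strong acid. Neutralising the pair should release a great deal of energy, even after paying for the less favoured pyridine tautomer.

B: And the barrier?

A: The forecaster concluded that the transition state should come very early in energy. The barrier was expected to pay mostly for reorganising the ring and tightening the two contacts around the protons.

B: Which proton did it place nearer its new partner?

A: It reasoned that O7 should pull H1 off N1 first, because that oxygen should be much more basic than the pyridone oxygen before activation. H1 should then sit close to O7, in something like a stretched hydroxyl bond.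

B: And H9?

A: H9 was expected to stay nearer N9 and only begin to bond to O10. The forecaster reasoned that growing pyridone anion character should make O10 more basic, and that this should keep the H9-O10 distance tight.

B: What stands behind the calculation?

A: OrbMol v2 (a neural network potential) supplied structures and energies. Gas-phase electronic energy is meant, counted from the minimum at the start of the path, unless said otherwise; in that minimum the molecules form a single complex. One initial conformer stands behind the barrier.

B: How high is the step?

A: The computation gives a 6.0 kcal/mol barrier. The blind forecast of 2.5 kcal/mol for the barrier lies 3.5 kcal/mol under the calculated value.

B: And the reaction as a whole?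

A: For the step as drawn there is a reaction energy that comes to -1.5 kcal/mol from one end of the path to the other, the products staying together as one complex. At this level, and from complex to complex, the step releases less energy than the forecaster expected.

B: Now the geometry. Take H1 on the pyridone side.

A: The reactant shows N1-H1 at 1.05 Å at the path's start, and the transition state has an N1-H1 distance of 1.37 Å in the transition state. On the other side of that proton, the optimised saddle point shows an O7-H1 length of 1.14 Å in the transition structure. The guess of 1.15 Å for O7-H1 is 0.01 Å longer than the calculated value. The product has O7-H1 measuring 1.00 Å at the path's end.

B: How far have those bonds changed?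

A: Wiberg bond orders stem from GFN2-xTB. The saddle point has O7-H1 with a bond order of 0.52 at the transition state, beside N1-H1 with a bond order of 0.34. For the bond from O7 to C11, the same structure shows C11-O7 with a bond order of 1.12.

B: Over to H9.

A: In the reactant there is N9-H9 measuring 1.05 Å at the start of the path, and the transition state has N9-H9 of length 1.13 Å at the saddle. Its bond order reads as N9-H9 with a bond order of 0.64. N1-H1 in the transition state, 1.37 Å, is longer than N9-H9, 1.13 Å.

B: And the pyridone oxygen?

A: The same saddle point has O10-C5 with a bond order of 1.37 at the saddle point, and H9-O10 with a bond order of 0.24. The product has H9-O10 measuring 1.00 Å at the end of the path. The saddle point itself has H9-O10 measuring 1.42 Å at the transition state. The forecast of 1.45 Å for H9-O10 is 0.03 Å longer than the calculated value. The potential approximates ωB97M-V in def2-TZVPD. A correction fitted to DFT on related steps lowered the energy of the saddle point by three tenths of a kcal/mol.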